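`COC(OC)[C:1]#[C:7][CH2:8][O:5][C:4](C)=[CH2:3]`

We begin with the ring of six reacting atoms at the saddle point, C1, C7, C8, O5, C4 and C3, in the step `COC(OC)[C:1]#[C:7][CH2:8][O:5][C:4](C)=[CH2:3]>>COC(OC)[C:1]([CH2:3][C:4](C)=[O:5])=[C:7]=[CH2:8]`. The step drawn here, read from left to right, is a propargyl Claisen-type [3,3]-sigmatropic rearrangement to an allene.

Let us read the two ends on the board. On the left, O5 links C8 to C4, C4 carries a methyl group, and C3 is the methylene end of the C3-C4 double bond. C8 is a methylene carbon on the triple bond C7-C1, and C1 carries the carbon with the two methoxy groups. On the right, C3 sits on C1, and C1, C7 and C8 make up the allene. So C3-C1 is the new bond, and O5-C8 breaks. C4-O5 rises to a double bond, which makes C4 a ketone carbon. C3-C4 drops to a single bond, C8-C7 rises to a double bond, and C7-C1 is drawn triple on the left and double on the right.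

The saddle point and the minima on both sides were optimised at B3LYP-D3(BJ)/def2-SVP in the gas phase, and every other level here is a single point on those geometries. Unless something else is named, an energy here is an electronic energy at B3LYP-D3(BJ)/def2-SVP in the gas phase and a barrier is counted from the reactant at its lowest located minimum. What does each of the other levels do to the barrier? And what reaction energy does each one give?

We take the levels one functional after another, and one basis set after another within each functional. With B3LYP-D3(BJ)/def2-SVP as the reference, B3LYP/6-31G(d)//B3LYP-D3(BJ)/def2-SVP gives a barrier, counted from the reactant at its lowest located minimum, that is 1.4 kcal/mol higher, in electronic energy in the gas phase. We stay on the same structures for the next one, where with B3LYP-D3(BJ)/def2-SVP as the reference, B3LYP-D3(BJ)/6-31G(d)//B3LYP-D3(BJ)/def2-SVP gives a barrier, counted from the reactant at its lowest located minimum, that is 1.5 kcal/mol lower, in electronic energy in the gas phase. We turn to the next functional, and with B3LYP-D3(BJ)/def2-SVP as the reference, M06-2X/6-311+G(d,p)//B3LYP-D3(BJ)/def2-SVP gives a barrier, counted from the reactant at its lowest located minimum, that is 4.6 kcal/mol higher, in electronic energy in the gas phase. With its second basis set, with B3LYP-D3(BJ)/def2-SVP as the reference, M06-2X/def2-TZVP//B3LYP-D3(BJ)/def2-SVP gives a barrier, counted from the reactant at its lowest located minimum, that is 6.1 kcal/mol higher, in electronic energy in the gas phase. For the last of the set, with B3LYP-D3(BJ)/def2-SVP as the reference, PBE0-D3(BJ)/def2-TZVP//B3LYP-D3(BJ)/def2-SVP moves the barrier, counted from the reactant at its lowest located minimum, by no more than 0.2 kcal/mol, in electronic energy in the gas phase: the two values count as about the same.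

How high is the saddle point at each level, then? With the saddle point and the minima on both sides kept as optimised at B3LYP-D3(BJ)/def2-SVP, the barrier in electronic energy above the reactant at its lowest located minimum in the gas phase comes to 26.1 kcal/mol at B3LYP-D3(BJ)/def2-SVP, 27.5 kcal/mol at B3LYP/6-31G(d), 24.6 kcal/mol at B3LYP-D3(BJ)/6-31G(d), 30.7 kcal/mol at M06-2X/6-311+G(d,p), 32.2 kcal/mol at M06-2X/def2-TZVP and 25.9 kcal/mol at PBE0-D3(BJ)/def2-TZVP.

Now the reaction energies, in the same order, on the same structures. Between `C=C(C)OCC#CC(OC)OC` and `C=C=C(CC(C)=O)C(OC)OC` we start from a reaction energy that comes to -29.4 kcal/mol in electronic energy between the reactant and the product, each at its lowest located minimum at B3LYP-D3(BJ)/def2-SVP in the gas phase. Beside that we write a reaction energy that comes to -26.6 kcal/mol in electronic energy between the reactant and the product, each at its lowest located minimum at B3LYP/6-31G(d)//B3LYP-D3(BJ)/def2-SVP in the gas phase. The next entry on the board is a reaction energy that comes to -29.3 kcal/mol in electronic energy between the reactant and the product, each at its lowest located minimum at B3LYP-D3(BJ)/6-31G(d)//B3LYP-D3(BJ)/def2-SVP in the gas phase. Then we have a reaction energy that comes to -25.7 kcal/mol in electronic energy between the reactant and the product, each at its lowest located minimum at M06-2X/6-311+G(d,p)//B3LYP-D3(BJ)/def2-SVP in the gas phase. Under it goes a reaction energy that comes to -23.7 kcal/mol in electronic energy between the reactant and the product, each at its lowest located minimum at M06-2X/def2-TZVP//B3LYP-D3(BJ)/def2-SVP in the gas phase. The board closes with a reaction energy that comes to -27.8 kcal/mol in electronic energy between the reactant and the product, each at its lowest located minimum at PBE0-D3(BJ)/def2-TZVP//B3LYP-D3(BJ)/def2-SVP in the gas phase.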